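The question: how high is the barrier of the step below, and where on its path does the transition state lie?

Two bonds have to be made in `[CH:6]#[N+:1][CH2-:4].COC(=O)O[C:5]1=[CH:9]CCCC1>>COC(=O)O[C@@:5]12CCCC[C@@H:9]1[CH2:4][N:1]=[CH:6]2`: C6-C5 and C4-C9. In the drawing none has to be broken, and C5-C9 drops to a single bond.

The structures show where these bonds come from. In `[CH:6]#[N+:1][CH2-:4]` the atom C6 carries one hydrogen and is triply bonded to N1, which bears the positive charge. C4 is the methylene end and bears the negative charge. C6 and C4 are thus the two ends of a chain of three atoms, with N1 in the middle. The other molecule, `COC(=O)O[C:5]1=[CH:9]CCCC1`, is a six-membered carbon ring with one double bond and a methyl carbonate group. That double bond lies between C5 and C9. C5 carries the oxygen of the carbonate group and C9 carries one hydrogen, and the four remaining ring carbons take no part in the change as drawn. Each of the two alkene carbons gains one new neighbour from the chain: C5 takes C6, and C9 takes C4.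

In `COC(=O)O[C@:5]12[CH:6]=[N:1][CH2:4][C@H:9]1CCCC2` a new five-membered ring shares one edge with the six-membered ring. The new ring holds a carbon-nitrogen double bond. The carbonate group stays on C5, which now has four neighbours other than hydrogen.

The step drawn here, read from left to right, is a 1,3-dipolar cycloaddition of a nitrile ylide to an alkene.

Now to the path. For all that comes next, here the level is B3LYP-D3(BJ)/def2-SVP in the gas phase, energies are told in electronic energy and a barrier is measured from the complex of the two partners, save where something else is named. The bond orders are of Wiberg's kind, in the IAO basis and the charges are IAO charges.

The atom pairs to watch are C6 and C5, and C4 and C9. In the calculation, the point at 3% of the stretch of the path in which the bonds change has an electronic energy at B3LYP-D3(BJ)/def2-SVP in the gas phase of 10.0 kcal/mol above the complex of the two partners, with 2.68 Å for C6-C5 (bond order 0.06), 2.77 Å for C4-C9 (0.06).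

Where does the transition state lie? 33% of the stretch of the path in which the bonds change lies before the transition state.

How far have the bond changes come there? Judged by how far the bond changes have come at the transition state, 26% on average (under 40% early, over 60% late), the transition state is early; the per cent of the stretch says where it lies on the way, which is another measure.

How high is the barrier? The calculation gives a barrier of 15.1 kcal/mol at B3LYP-D3(BJ)/def2-SVP in the gas phase, in electronic energy, above the complex of the two partners. Beside it stands a barrier of 16.1 kcal/mol at ωB97M-V/def2-TZVP//B3LYP-D3(BJ)/def2-SVP in the gas phase, in electronic energy, above the complex of the two partners.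

The path has a single stage.

Again the bonds to look at are C6-C5 and C4-C9. Next, the point at 77% of the stretch of the path in which the bonds change has an electronic energy at B3LYP-D3(BJ)/def2-SVP in the gas phase of 17.4 kcal/mol below the complex of the two partners, with 1.88 Å for C6-C5 (bond order 0.78), 1.99 Å for C4-C9 (0.82).

The path goes on beyond the point at 77% of that stretch: the energy there is still 43.5 kcal/mol above the minimum at the product end of the path. The step has a reaction energy of -60.9 kcal/mol at B3LYP-D3(BJ)/def2-SVP in the gas phase, in electronic energy, between the minima at the two ends of the path. With the geometries unchanged, a better level, ωB97M-V/def2-TZVP, gives this step a reaction energy of -70.0 kcal/mol.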